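`C[S:8]C.COc1ccc([C:5](=[O:1])[O:2][OH:4])cc1`

What sits at the reacting atoms? S8 carries two methyl groups. O4 carries H4 and is bonded to O2, and O2 is bonded to the carbonyl carbon C5. C5 also bears the carbonyl oxygen O1 and a benzene ring with a methoxy group in the para position. The step as drawn is `C[S:8]C.COc1ccc([C:5](=[O:1])[O:2][OH:4])cc1>>C[S:8](C)=[O:4].COc1ccc([C:5]([OH:1])=[O:2])cc1`. As drawn, from left to right, this step is an oxidation of a sulfide or thiophene at sulfur by a peracid.

Which bonds change? S8-O4 forms and O4-O2 breaks. O4-H4 breaks and H4-O1 forms. O2-C5 rises to a double bond, and C5-O1 drops to a single bond.

What would one expect from these structures? The forecaster reasoned that the soft sulfur lone pair should attack the electrophilic oxygen O4. It reasoned that the weak O4-O2 bond would give way to a good leaving group. The forecaster thought the shift of H4 to O1 would avoid a buildup of charge. It reasoned that the para methoxy group would make O4 slightly less electrophilic than in an electron-poor peracid. The forecaster expected an easy step with a barrier a bit above that of a strongly activated peracid. It reasoned that a strong sulfur-oxygen bond should replace the weak peroxide bond. The forecaster expected the step to release energy.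

How high is the climb? Energies are given in electronic energy at ωB97M-V/def2-TZVP//B3LYP-D3(BJ)/def2-SVP in the gas phase, unless something else is named, and a barrier is counted from the separated molecules. The calculation finds a barrier of 14.5 kcal/mol in electronic energy above the separated molecules at ωB97M-V/def2-TZVP//B3LYP-D3(BJ)/def2-SVP in the gas phase. The blind forecast of 13.0 kcal/mol for the barrier in electronic energy above the separated molecules at ωB97M-V/def2-TZVP//B3LYP-D3(BJ)/def2-SVP in the gas phase came out 1.5 kcal/mol too low, which counts as a hit.

What happens when the kind of energy changes? Zero-point energy is the vibrational energy that a molecule keeps even at absolute zero. With this term the saddle point stands at a barrier of 14.2 kcal/mol in electronic energy with zero-point energy above the separated molecules at ωB97M-V/def2-TZVP//B3LYP-D3(BJ)/def2-SVP in the gas phase. Enthalpy brings a barrier of 14.3 kcal/mol in enthalpy above the separated molecules at ωB97M-V/def2-TZVP//B3LYP-D3(BJ)/def2-SVP in the gas phase. Free energy comes next, with a barrier of 24.2 kcal/mol in free energy (harmonic, 1 atm) above the separated molecules at ωB97M-V/def2-TZVP//B3LYP-D3(BJ)/def2-SVP in the gas phase. The treatment of the low modes gives a barrier of 26.0 kcal/mol in free energy (low modes after Grimme, 1 atm) above the separated molecules at ωB97M-V/def2-TZVP//B3LYP-D3(BJ)/def2-SVP in the gas phase. A change of standard state yields a barrier of 22.3 kcal/mol in free energy (harmonic, 1 M) above the separated molecules at ωB97M-V/def2-TZVP//B3LYP-D3(BJ)/def2-SVP in the gas phase. With both changes in place, the figure is a barrier of 24.1 kcal/mol in free energy (low modes after Grimme, 1 M) above the separated molecules at ωB97M-V/def2-TZVP//B3LYP-D3(BJ)/def2-SVP in the gas phase.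

From where is the climb counted? The two partners can also start from their complex. That zero gives a barrier of 19.8 kcal/mol in electronic energy above the complex of the two partners at ωB97M-V/def2-TZVP//B3LYP-D3(BJ)/def2-SVP in the gas phase. The free-energy count from it shows a barrier of 19.5 kcal/mol in free energy (low modes after Grimme, 1 atm) above the complex of the two partners at ωB97M-V/def2-TZVP//B3LYP-D3(BJ)/def2-SVP in the gas phase. How far apart do the two zeros lie? Counted from the complex of the two partners the barrier in electronic energy at B3LYP-D3(BJ)/def2-SVP in the gas phase is 8.5 kcal/mol higher than counted from the separated molecules. One caution: in a basis of this size each partner borrows the other's basis functions once the two are close, which lowers the complex and the transition state by a few kcal/mol against the separated molecules (basis-set superposition).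

Where does the step lead? The path ends with a reaction energy in electronic energy between the minima at the two ends of the path at ωB97M-V/def2-TZVP//B3LYP-D3(BJ)/def2-SVP in the gas phase that comes to -55.3 kcal/mol. The other level has a reaction energy in electronic energy between the minima at the two ends of the path at B3LYP-D3(BJ)/def2-SVP in the gas phase that comes to -45.0 kcal/mol. The two sides also show a reaction energy in electronic energy between the separate, relaxed molecules of the two sides at ωB97M-V/def2-TZVP//B3LYP-D3(BJ)/def2-SVP in the gas phase that comes to -44.8 kcal/mol. The blind forecast of -52.0 kcal/mol for the reaction energy in electronic energy between the separate, relaxed molecules of the two sides at ωB97M-V/def2-TZVP//B3LYP-D3(BJ)/def2-SVP in the gas phase came out 7.2 kcal/mol too low.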